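What has to be made and what has to be broken in `C/[CH:5]=[CH:9]/[CH-:3][N+:8](C1CCC1)=[CH2:6]>>C[C@H:5]1[CH2:6][N:8](C2CCC2)[CH:3]=[CH:9]1`? One bond has to be made: C6-C5 forms, and it closes a five-membered ring of C5, C6, N8, C3 and C9. No bond is drawn as broken outright. The bonds of the chain are redrawn instead: N8-C6 drops to a single bond, C9-C5 drops to a single bond, and C3-C9 rises to a double bond. The reactant carries a formal plus charge on N8 and a formal minus charge on C3; the product carries neither.

As drawn, from left to right, this step is a 1,5-electrocyclisation of a C-vinyl azomethine ylide.

What has to be known before any energy can be trusted? To begin with, where the geometries come from. The saddle point and the minima on both sides were optimised at B3LYP-D3(BJ)/def2-SVP, and each other level here is a single point on those geometries. That leaves open questions. How high is the barrier? How far does its value differ from one level to another? Energies are given in electronic energy at B3LYP-D3(BJ)/def2-SVP in the gas phase and a barrier is counted from the reactant at its lowest located minimum, unless something else is named.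

A sceptic asks for the differences before the values. How far from the reference does B3LYP/def2-SVP stand? With B3LYP-D3(BJ)/def2-SVP as the reference, B3LYP/def2-SVP//B3LYP-D3(BJ)/def2-SVP gives a barrier, counted from the reactant at its lowest located minimum, that is 1.1 kcal/mol higher, in electronic energy in the gas phase. And what of PBE0-D3(BJ)/def2-SVP, with another functional on the same basis set? With B3LYP-D3(BJ)/def2-SVP as the reference, PBE0-D3(BJ)/def2-SVP//B3LYP-D3(BJ)/def2-SVP moves the barrier, counted from the reactant at its lowest located minimum, by no more than 0.9 kcal/mol, in electronic energy in the gas phase: the two values count as about the same. One check remains: what of the last single point, where functional and basis set both differ? With B3LYP-D3(BJ)/def2-SVP as the reference, ωB97X-D/def2-TZVP//B3LYP-D3(BJ)/def2-SVP moves the barrier, counted from the reactant at its lowest located minimum, by no more than 0.2 kcal/mol, in electronic energy in the gas phase: the two values count as about the same.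

Differences alone leave the values open, so what does each level give? The reference has a barrier that comes to 10.5 kcal/mol above the reactant at its lowest located minimum, in electronic energy at B3LYP-D3(BJ)/def2-SVP in the gas phase. The first single point brings a barrier that comes to 11.6 kcal/mol above the reactant at its lowest located minimum, in electronic energy at B3LYP/def2-SVP//B3LYP-D3(BJ)/def2-SVP in the gas phase. The next one brings a barrier that comes to 9.6 kcal/mol above the reactant at its lowest located minimum, in electronic energy at PBE0-D3(BJ)/def2-SVP//B3LYP-D3(BJ)/def2-SVP in the gas phase. The remaining one brings a barrier that comes to 10.3 kcal/mol above the reactant at its lowest located minimum, in electronic energy at ωB97X-D/def2-TZVP//B3LYP-D3(BJ)/def2-SVP in the gas phase.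

One question is still open: where does the product stand against the reactant? The reference has a reaction energy that comes to -36.4 kcal/mol between the reactant and the product, each at its lowest located minimum, in electronic energy at B3LYP-D3(BJ)/def2-SVP in the gas phase. Beside it stands a reaction energy that comes to -35.0 kcal/mol between the reactant and the product, each at its lowest located minimum, in electronic energy at B3LYP/def2-SVP//B3LYP-D3(BJ)/def2-SVP in the gas phase. The next single point brings a reaction energy that comes to -42.1 kcal/mol between the reactant and the product, each at its lowest located minimum, in electronic energy at PBE0-D3(BJ)/def2-SVP//B3LYP-D3(BJ)/def2-SVP in the gas phase. The remaining one brings a reaction energy that comes to -42.7 kcal/mol between the reactant and the product, each at its lowest located minimum, in electronic energy at ωB97X-D/def2-TZVP//B3LYP-D3(BJ)/def2-SVP in the gas phase.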